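Take nothing on trust, and start at the reactant end of the path, with the two partners exactly as drawn: `O=C1CC[N+:9](=[CH2:4])[N-:1]1.C/[CH:3]=[CH:8]\OC(F)(F)F>>C[C@H:3]1[CH2:4][N:9]2CCC(=O)[N:1]2[C@H:8]1OC(F)(F)F`.

As drawn, from left to right, this step is a 1,3-dipolar cycloaddition of an azomethine imine to an alkene.

Pin down the terms of any figure at once: the bond orders are of Wiberg's kind, in the IAO basis and the charges are IAO charges.

Now check the drawing atom by atom. The left partner, `[CH2:4]=[N+:9]1CCC(=O)[N-:1]1`, is a five-membered ring of two nitrogens and three carbons, one of those carbons a carbonyl carbon. N9 carries the formal positive charge and N1 the formal negative one, and the two nitrogens are bonded to each other. N9 also holds a double bond to C4, a methylene end outside the ring. N1 is bonded to the carbonyl carbon. The right partner, `C/[CH:3]=[CH:8]\OC(F)(F)F`, has one carbon-carbon double bond, C3-C8. C3 bears a methyl group, and C8 bears a trifluoromethoxy group.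

Now the other side of the arrow: `C[C@H:3]1[CH2:4][N:9]2CCC(=O)[N:1]2[C@H:8]1OC(F)(F)F`. This molecule holds two five-membered rings that share a nitrogen-nitrogen bond. Compare the two sides, and the demands of the drawing are plain. Two bonds form: C4-C3 joins the methylene end to the carbon with the methyl group, and N1-C8 joins the negative nitrogen to the carbon with the trifluoromethoxy group. C4-N9 drops to a single bond, and C3-C8 drops to a single bond. The transition state of this path has the exo shape.

Distances and heights are for the calculation to supply, on stated terms. The level is B3LYP-D3(BJ)/def2-SVP in the gas phase, the energies are given in electronic energy and a barrier is counted from the complex of the two partners, unless something else is named. A sceptic asks for the atoms, one pair at a time.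

How far apart do C4 and C3 stand, and N1 and C8, where the stretch opens? In the calculation, 1% into the stretch of the path in which the bonds change, the electronic energy at B3LYP-D3(BJ)/def2-SVP in the gas phase stands at 9.9 kcal/mol above the complex of the two partners; C4-C3 is 2.75 Å long (bond order 0.06), N1-C8 is 2.62 Å long (0.05).

At what point of the stretch does the transition state lie? The transition state is reached at 39% of the stretch of the path in which the bonds change.

How high does the path climb from the complex of the two partners? The calculation finds a barrier that comes to 17.2 kcal/mol in electronic energy above the complex of the two partners at B3LYP-D3(BJ)/def2-SVP in the gas phase. Right beside it stands a barrier that comes to 20.1 kcal/mol in electronic energy above the complex of the two partners at ωB97M-V/def2-TZVP//B3LYP-D3(BJ)/def2-SVP in the gas phase.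

Does the position of that transition state count as early or late? Early or late is judged here by the bond orders: on average the two forming bonds have come 32% of their way at the transition state (early under 40%, late over 60%), which makes it early; the place on the way, in per cent of the stretch, is a second measure.

The path has a single stage.

Back to the atoms. What do C4-C3 and N1-C8 look like past the transition state? On the computed path, 75% into the stretch of the path in which the bonds change, the electronic energy at B3LYP-D3(BJ)/def2-SVP in the gas phase stands at 1.7 kcal/mol below the complex of the two partners; C4-C3 is 1.62 Å long (bond order 0.91), N1-C8 is 1.94 Å long (0.65).

The path goes on beyond the point at 75% of that stretch: the energy there is still 31.8 kcal/mol above the minimum at the product end of the path. The whole step carries a reaction energy of -33.5 kcal/mol in electronic energy between the minima at the two ends of the path at B3LYP-D3(BJ)/def2-SVP in the gas phase.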